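The question: which bonds change in the step `C[O:5][C:1][CH2:3]c1cccc(F)c1>>C[O:5]/[CH:1]=[CH:3]/c1cccc(F)c1`, what barrier belongs to it, and what allowance does its class call for on a next step? H3-C1 has to be made and H3-C3 has to be broken. As drawn, from left to right, this step is a 1,2-shift of hydrogen in a singlet carbene. The reactant, `C[O:5][C:1][CH2:3]c1cccc(F)c1`, has its carbene centre at C1. As drawn, C1 carries no hydrogen and has two bonds: O5-C1 to the oxygen of a methoxy group and C3-C1 to the neighbouring carbon. C3 is a methylene carbon that carries H3, one other hydrogen and an aryl ring, and a single bond joins it to C1. The aryl ring is a six-membered benzene ring, bonded to C3 through a ring carbon, with a fluorine atom meta to that carbon. H3 is the hydrogen that passes from C3 to C1, and the other hydrogen remains on C3. The methyl group on O5, the ring and the fluorine atom lie outside the bonds that change. O5-C1 is drawn as a single bond on both sides of the arrow. The product, `C[O:5]/[CH:1]=[CH:3]/c1cccc(F)c1`, is an enol ether in which C3-C1 rises to a double bond. C1 now bears the former H3 and the methoxy group, C3 bears one hydrogen and the aryl ring, and as drawn the methoxy group and the aryl ring stand trans across the new double bond. The geometries come from B3LYP-D3(BJ)/def2-SVP; the barriers, electronic energies in the gas phase, count from the reactant at its lowest located minimum. At B3LYP-D3(BJ)/def2-SVP this step's barrier is 18.4 kcal/mol, at B3LYP-D3(BJ)/def2-TZVP 19.7 kcal/mol: a move by +1.3 kcal/mol. Its class, 117 steps computed alike, has a median of +1.0 kcal/mol for that change, with eight of ten from +0.3 kcal/mol to +1.8 kcal/mol: this step lies inside that span. In eight of ten or more of these steps the class's median, added to the barrier at B3LYP-D3(BJ)/def2-SVP, gave the barrier at B3LYP-D3(BJ)/def2-TZVP to within 0.8 kcal/mol: on a next step of the class computed alike allow for that much. For this step the sum is 19.4 kcal/mol and the barrier at B3LYP-D3(BJ)/def2-TZVP 19.7 kcal/mol: 0.3 kcal/mol apart, within the allowance; without the median added the miss is 1.3 kcal/mol; this step is one of the 117 steps counted.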